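`C=C(/[CH:6]=[CH:2]\O)[NH:9]O`

The bonds N9-C2 and C2-C6 are the two at stake in `C=C(/[CH:6]=[CH:2]\O)[NH:9]O>>C=C1[CH-:6][C@H:2](O)[N@H+:9]1O`. In this step a carbon-nitrogen bond forms and a carbon-carbon double bond becomes a single bond; the steps of its class, steps that start from one molecule, taken from a public data set and computed anew, all share this pattern of bonds between the same elements. Of a structure only the changing bonds, and which of them have an atom in common, decide on membership; 10 non-hydrogen atoms is the largest member's size.

The reactant is a single open-chain molecule with no ring. Its central carbon, which carries no label, is bonded to three neighbours: a methylene end through a double bond, C6 through a single bond, and N9 through a single bond. C6 is joined by a double bond to C2, and each of these two carbons carries one hydrogen. C2 also bears a hydroxyl group, drawn cis to the central carbon across that double bond. N9 is a neutral nitrogen with three single bonds: to the central carbon, to its hydrogen and to the oxygen of its own hydroxyl group. In the chain, the central carbon and C6 stand between N9 and C2, and no bond joins those two atoms. In the step, N9-C2 forms and C2-C6 drops to a single bond. New in the product is a four-membered ring of N9, C2, C6 and the central carbon. C2 is now a saturated stereocentre, bonded to hydrogen, hydroxyl oxygen, C6 and N9. N9 is a stereocentre with a formal positive charge, bonded to the central carbon, C2, its hydrogen and its hydroxyl oxygen, and C6, with one hydrogen, has a formal negative charge. The two formal charges cancel in a net neutral molecule.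

In this class one molecule passes through the saddle point; level, geometries and harmonic frequencies: B3LYP-D3(BJ)/def2-SVP, gas phase; both barriers count from the minimum at the reactant end of the path. The energy that vibrations keep at absolute zero, the zero-point energy, differs between starting point and saddle point: that difference is added to the electronic barrier. This step's barrier is 64.9 kcal/mol in electronic energy and 62.3 kcal/mol with zero-point energy: a correction of -2.6 kcal/mol. 77 steps of the class are counted: their median correction is -2.0 kcal/mol, and four of five run from -2.7 kcal/mol to -1.3 kcal/mol; this step's correction lies inside that range. With only the electronic barrier of a further step in hand: take off 2.0 kcal/mol, keep 0.7 kcal/mol as margin; at least four of five counted steps lay inside. 64.9 kcal/mol less 2.0 kcal/mol leaves 62.9 kcal/mol; computed: 62.3 kcal/mol; the gap, 0.6 kcal/mol, lies inside the margin.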